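Bonds to account for in `C[S@:3](=[O:8])[C@@H:2]1C(=O)CCC[CH2:5]1>>C[S:3][OH:8].O=C1CCC[CH:5]=[CH:2]1`: H5-O8, H5-C5 and C2-S3.

As drawn, from left to right, this step is a sulfoxide syn elimination.

The left side is one molecule, `C[S@:3](=[O:8])[C@H:2]1[CH2:5]CCCC1=O`, a six-membered cyclic ketone. A methylsulfinyl group stands on its ring carbon C2, the carbon next to the carbonyl. C5 is the ring methylene on the far side of C2 from the carbonyl, and H5 is one of its two hydrogens. The right side is two molecules: `C[S:3][OH:8]`, methanesulfenic acid, and `O=C1[CH:2]=[CH:5]CCC1`, a six-membered cyclic enone. S3 and C2 are drawn with a defined configuration in the reactant, and the product side carries neither stereocentre. New on the product side is H5-O8: O8, the terminal oxygen of the reactant's sulfinyl group, ends as a hydroxyl oxygen, bound to S3 by a single bond where the reactant has a double bond. Gone are H5-C5 and C2-S3. The sulfur group leaves the ring with H5 attached at its oxygen, and C5 keeps one hydrogen in the enone. C5-C2 rises to a double bond, and that double bond stands directly beside the carbonyl group of the enone.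

Throughout this class one molecule becomes two; both reaction energies are taken between the separate, relaxed molecules of the two sides, the reactant side's energy being taken off the product side's; the level is B3LYP-D3(BJ)/def2-SVP in the gas phase, for geometries and harmonic frequencies too; each species counts as an ideal gas at 1 atm, 298.15 K. This step's reaction energy is 7.4 kcal/mol in electronic energy and -7.9 kcal/mol in free energy: a correction of -15.3 kcal/mol. One molecule ends as two, so vibration has turned into free motion: the entropy term alone comes to -13.3 kcal/mol; the rest of the correction, -2.0 kcal/mol, is zero-point energy and thermal enthalpy. For the 8,144 computed steps of whatever class in which one molecule becomes two, the largest with 24 non-hydrogen atoms, the median correction is -15.1 kcal/mol, four in five from -17.1 kcal/mol to -13.3 kcal/mol; for a step whose class is not counted, that gives: electronic reaction energy less 15.1 kcal/mol, margin 2.0 kcal/mol. That margin comes from the steps counted, most of which lose a small molecule, and does not hold for every class: many steps that split a molecule take off about 18 kcal/mol. In this one class 93 steps are counted: median correction -15.5 kcal/mol, four fifths of them between -17.1 kcal/mol and -14.4 kcal/mol; this step's own correction lies inside that range. To estimate the reaction energy in free energy of a further step of this class, take 15.5 kcal/mol off its electronic reaction energy and allow 1.6 kcal/mol, as far as that range reaches from the median; what the margin covers is the correction's spread, not the error of a reaction energy. The coarser rule, worked on this step, gives -7.7 kcal/mol where the calculation has -7.9 kcal/mol: 0.2 kcal/mol apart, inside the coarser rule's margin of 2.0 kcal/mol. Worked with the class's median, 7.4 kcal/mol less 15.5 kcal/mol comes to -8.1 kcal/mol, 0.2 kcal/mol from the computed -7.9 kcal/mol, inside the class's margin of 1.6 kcal/mol; here the two rules come equally near. The def2-SVP basis is too small for the bonds of oxidised sulfur. This step's electronic reaction energy is better taken from ωB97M-V/def2-TZVP, which on the same geometries gives +14.6 kcal/mol.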